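Here is the step as drawn, `CO[C:4]1=[CH:1][C@H:2](c2ccccc2)[N:9]=[N:6][CH2:3]1>>CO[C:4](/[CH:1]=[CH:2]/c1ccccc1)=[CH2:3].[N:9]#[N:6]`, and I want you to begin with the groups around the reacting atoms. The ring of the reactant has six atoms, four carbons and two nitrogens. C2 carries the phenyl group and one hydrogen, and it is bonded to N9. C3 is a methylene carbon bonded to N6. On the other side of the ring, C1 and C4 are joined by a double bond, and C4 carries the methoxy group.

So what has to happen? C2-N9 and C3-N6 break, and N6 and N9 leave as dinitrogen, with the drawn double bond between them becoming a triple bond. In the carbon chain that remains, C2-C1 rises to a double bond, C4-C3 rises to a double bond, and C1-C4 drops to a single bond. As drawn, from left to right, this step is a retro-Diels-Alder loss of dinitrogen from a 3,6-dihydropyridazine to a diene.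

Now, what do we mean by the barrier of this step? One saddle point can carry several correct numbers. How high is it? How much does that height move with the method? And how much with the medium? Let us fix our convention. Unless something else is named, an energy here is an electronic energy at ωB97M-V/def2-TZVP on geometries from B3LYP-D3(BJ)/def2-SVP in the gas phase and a barrier is counted from the reactant at its lowest located minimum.

How high, then? The climb to the saddle point comes out as a 12.9 kcal/mol barrier at ωB97M-V/def2-TZVP//B3LYP-D3(BJ)/def2-SVP in the gas phase, in electronic energy, above the reactant at its lowest located minimum.

Keep the structures and vary the level of theory. What do you see?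

One set of structures, the saddle point and the minima on both sides as optimised at B3LYP-D3(BJ)/def2-SVP, gives a barrier in electronic energy above the reactant at its lowest located minimum in the gas phase of 8.3 kcal/mol at B3LYP-D3(BJ)/def2-SVP, 11.7 kcal/mol at M06-2X/6-311+G(d,p), 11.6 kcal/mol at M06-2X/def2-TZVP, 13.0 kcal/mol at ωB97X-D/6-311+G(d,p) and 12.9 kcal/mol at ωB97M-V/def2-TZVP.

Take the shifts one at a time, each against the level that produced the geometries. For the first pairing, in electronic energy in the gas phase, the change from B3LYP-D3(BJ)/def2-SVP to M06-2X/6-311+G(d,p)//B3LYP-D3(BJ)/def2-SVP raises the barrier, counted from the reactant at its lowest located minimum, by 3.4 kcal/mol. For the second, in electronic energy in the gas phase, the change from B3LYP-D3(BJ)/def2-SVP to M06-2X/def2-TZVP//B3LYP-D3(BJ)/def2-SVP raises the barrier, counted from the reactant at its lowest located minimum, by 3.3 kcal/mol. And for the third, in electronic energy in the gas phase, the change from B3LYP-D3(BJ)/def2-SVP to ωB97X-D/6-311+G(d,p)//B3LYP-D3(BJ)/def2-SVP raises the barrier, counted from the reactant at its lowest located minimum, by 4.7 kcal/mol.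

What about the medium? We have two solvents here, each in two continuum models, so let us go through all four. The barrier, counted from the reactant at its lowest located minimum, moves by 0.9 kcal/mol on the way from the gas phase into a conductor-like polarizable continuum model of acetonitrile, at B3LYP-D3(BJ)/def2-SVP, in electronic energy: the two values count as about the same. Stay with that solvent and switch the model, and the barrier, counted from the reactant at its lowest located minimum, rises by 1.6 kcal/mol on the way from the gas phase into the SMD (solvation model based on density) continuum model of acetonitrile, at B3LYP-D3(BJ)/def2-SVP, in electronic energy. Now the second solvent. The barrier, counted from the reactant at its lowest located minimum, moves by 0.5 kcal/mol on the way from the gas phase into a conductor-like polarizable continuum model of toluene, at B3LYP-D3(BJ)/def2-SVP, in electronic energy: the two values count as about the same. In its other model, the barrier, counted from the reactant at its lowest located minimum, rises by 1.1 kcal/mol on the way from the gas phase into the SMD (solvation model based on density) continuum model of toluene, at B3LYP-D3(BJ)/def2-SVP, in electronic energy.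

Where does the step lead? The path has a reaction energy of -33.7 kcal/mol at B3LYP-D3(BJ)/def2-SVP in the gas phase, in electronic energy, between the minima at the two ends of the path. The step has a reaction energy of -36.4 kcal/mol at ωB97M-V/def2-TZVP//B3LYP-D3(BJ)/def2-SVP in the gas phase, in electronic energy, between the minima at the two ends of the path.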